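Let us start with what stands on the board. In `C[C:5](C)=[C:8]=O` the carbon C5 carries two methyl groups and is doubly bonded to C8, which in turn is doubly bonded to its oxygen. In `CSC=[C:4]=[O:2]` the carbon C4 is doubly bonded to O2 on one side, and on the other to a carbon that bears one hydrogen and a methylthio group. In the product `CS/C=[C:4]1\[O:2][C:8](=O)[C:5]1(C)C` we count a four-membered ring of C4, C5, C8 and O2. The two methyl groups stay on C5, C8 keeps its carbonyl oxygen, and the methylthio group stands on the exocyclic carbon attached to C4. C5-C4 forms and C8-O2 forms. C5-C8 drops to a single bond and C4-O2 drops to a single bond.

As drawn, from left to right, this step is a [2+2] cycloaddition of two ketenes to a 4-alkylidene beta-lactone (the diketene type).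

We have the saddle point and the minima on both sides as optimised at B3LYP-D3(BJ)/def2-SVP, and every other level here is a single point on those structures. How high does the saddle point lie above the two ketenes? How far does that number differ from level to level, and what becomes of the reaction energy?

To begin, unless something else is named, an energy here is an electronic energy at B3LYP-D3(BJ)/def2-SVP in the gas phase, and a barrier is counted from the separated molecules. The two ketenes face a barrier in electronic energy above the separated molecules at B3LYP-D3(BJ)/def2-SVP in the gas phase that comes to 13.2 kcal/mol. Beside it on the board goes a -31.6 kcal/mol reaction energy in electronic energy between the separate, relaxed molecules of the two sides at B3LYP-D3(BJ)/def2-SVP in the gas phase.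

Now we leave the structures alone and change the level, taking M06-2X/def2-TZVP next. The saddle point now stands at a barrier in electronic energy above the separated molecules at M06-2X/def2-TZVP//B3LYP-D3(BJ)/def2-SVP in the gas phase that comes to 16.5 kcal/mol. For the whole step we write down a -30.1 kcal/mol reaction energy in electronic energy between the separate, relaxed molecules of the two sides at M06-2X/def2-TZVP//B3LYP-D3(BJ)/def2-SVP in the gas phase. In electronic energy in the gas phase, the change from B3LYP-D3(BJ)/def2-SVP to M06-2X/def2-TZVP//B3LYP-D3(BJ)/def2-SVP raises the barrier, counted from the separated molecules, by 3.3 kcal/mol.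

We turn to ωB97M-V/def2-TZVP. The calculation has a barrier in electronic energy above the separated molecules at ωB97M-V/def2-TZVP//B3LYP-D3(BJ)/def2-SVP in the gas phase that comes to 15.9 kcal/mol. The step as a whole comes with a -31.8 kcal/mol reaction energy in electronic energy between the separate, relaxed molecules of the two sides at ωB97M-V/def2-TZVP//B3LYP-D3(BJ)/def2-SVP in the gas phase. In electronic energy in the gas phase, the change from B3LYP-D3(BJ)/def2-SVP to ωB97M-V/def2-TZVP//B3LYP-D3(BJ)/def2-SVP raises the barrier, counted from the separated molecules, by 2.6 kcal/mol.

The remaining two levels differ in basis set. We take ωB97X-D/def2-SVP to begin with. On the same structures we read a barrier in electronic energy above the separated molecules at ωB97X-D/def2-SVP//B3LYP-D3(BJ)/def2-SVP in the gas phase that comes to 15.2 kcal/mol. Across the step we note a -36.7 kcal/mol reaction energy in electronic energy between the separate, relaxed molecules of the two sides at ωB97X-D/def2-SVP//B3LYP-D3(BJ)/def2-SVP in the gas phase. In electronic energy in the gas phase, the change from B3LYP-D3(BJ)/def2-SVP to ωB97X-D/def2-SVP//B3LYP-D3(BJ)/def2-SVP raises the barrier, counted from the separated molecules, by 2.0 kcal/mol.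

What about ωB97X-D/def2-TZVP? The saddle point then has a barrier in electronic energy above the separated molecules at ωB97X-D/def2-TZVP//B3LYP-D3(BJ)/def2-SVP in the gas phase that comes to 17.6 kcal/mol. The last entry for the whole step is a -30.6 kcal/mol reaction energy in electronic energy between the separate, relaxed molecules of the two sides at ωB97X-D/def2-TZVP//B3LYP-D3(BJ)/def2-SVP in the gas phase. In electronic energy in the gas phase, the change from B3LYP-D3(BJ)/def2-SVP to ωB97X-D/def2-TZVP//B3LYP-D3(BJ)/def2-SVP raises the barrier, counted from the separated molecules, by 4.4 kcal/mol.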